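`O=C1CC[N+:2](=[CH2:8])[N-:5]1.C[C:4]#[C:7]c1cccc(Cl)c1`

Two bonds to make, C8-C7 and N5-C4, and none to break outright, in `O=C1CC[N+:2](=[CH2:8])[N-:5]1.C[C:4]#[C:7]c1cccc(Cl)c1>>C[C:4]1=[C:7](c2cccc(Cl)c2)[CH2:8][N:2]2CCC(=O)[N:5]21`. As drawn, from left to right, this step is a 1,3-dipolar cycloaddition of an azomethine imine to an alkyne.

Left-hand partner, `[CH2:8]=[N+:2]1CCC(=O)[N-:5]1`: a five-membered ring of N2, N5, a carbonyl carbon and two methylene carbons. N5 carries the formal negative charge and is bonded to N2 and to the carbonyl carbon. N2 carries the formal positive charge and holds C8, an unsubstituted methylene end, by a double bond outside the ring; its other ring neighbour is a methylene carbon.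

Right-hand partner, `C[C:4]#[C:7]c1cccc(Cl)c1`: an internal alkyne, with C4 and C7 joined by a triple bond. C4 carries a methyl group. C7 carries a phenyl ring with a chlorine meta to the point of attachment.

The pairing as drawn: the methylene end C8 bonds to the aryl-bearing C7, and the anionic nitrogen N5 bonds to the methyl-bearing C4. C8-N2 drops to a single bond, and C7-C4 goes from a triple to a double bond.

What is new in the product, `C[C:4]1=[C:7](c2cccc(Cl)c2)[CH2:8][N:2]2CCC(=O)[N:5]12`, is a second five-membered ring of N2, N5, C4, C7 and C8, fused to the old ring through the two nitrogens. It holds a ring alkene between the methyl-bearing and aryl-bearing carbons, and neither nitrogen carries a formal charge.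

Gas phase, electronic energies, barriers from the separated molecules; the geometries come from B3LYP-D3(BJ)/def2-SVP. +3.9 kcal/mol: by so much this step's barrier moves from B3LYP-D3(BJ)/def2-SVP, 6.0 kcal/mol, to ωB97M-V/def2-TZVP, 9.9 kcal/mol. The median move among 392 steps of its class computed alike is +5.2 kcal/mol; eight of ten of those steps lie between +4.0 kcal/mol and +6.7 kcal/mol: this step lies under the lower end of that span. For a next step computed alike expect the barrier at ωB97M-V/def2-TZVP within 1.5 kcal/mol of its barrier at B3LYP-D3(BJ)/def2-SVP plus the class's median: no fewer than eight of ten counted steps lay within the allowance. With no median added, this step's two barriers, 6.0 kcal/mol and 9.9 kcal/mol, are 3.9 kcal/mol apart; the sum with the median is 11.2 kcal/mol, 1.3 kcal/mol the distance left: within the allowance; the allowance is the longer of the span's two sides from the median, so a step beyond the end nearer the median can still lie within the allowance. This step belongs to the 392 steps counted.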